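Each reactant is a five-membered ring ketone. In `C[C@@H:5]1[C:2](=[O:7])[CH2:6][CH:3]=[C:9]1c1ccccc1F` and in `C[C@H:5]1[C:2](=[O:7])[CH2:6][CH:3]=[C:9]1C(F)(F)F` the carbonyl carbon C2 sits between C5, which bears a methyl group, and the methylene carbon C6, while C3 and C9 share the ring's double bond. One position differs: the group on C9 is 2-fluorophenyl in one member and trifluoromethyl in the other. The varied group stands on an atom whose two ring bonds change order, next to C5, the carbon that loses its bond to C2.

What does the step do? C5-C2 and C6-C2 break, and carbon monoxide leaves. C5-C9 and C3-C6 rise to double bonds, C2-O7 rises to a triple bond, and C9-C3 drops to a single bond.

What should the group on C9 do to the barrier? The forecaster pictured density spreading over C5, C9 and C3 as carbon monoxide departed. The forecaster held that a 2-fluorophenyl ring should overlap with that array and, mistakenly, that it should spread the charge and radical character there; in an allyl unit these lie on the end carbons and do not spread into a group on the middle carbon, here C9. On that premise, the forecaster reasoned that a trifluoromethyl group would have no pi system to share and would leave that array less stabilized. It judged the conjugation of the two groups in the reactants to be roughly comparable, which is probably mistaken, as only the aryl group has a pi system to conjugate with the C9-C3 double bond. The forecaster expected the 2-fluorophenyl member to have the lower barrier by a small but clear margin.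

Unless something else is named, an energy here is an electronic energy at ωB97M-V/def2-TZVP on geometries from B3LYP-D3(BJ)/def2-SVP in the gas phase, and a barrier is counted from the reactant at its lowest located minimum. The blind forecast that the 2-fluorophenyl member would have the lower barrier does not hold: the barrier in electronic energy above the reactant at its lowest located minimum at ωB97M-V/def2-TZVP//B3LYP-D3(BJ)/def2-SVP in the gas phase for the 2-fluorophenyl member, 59.8 kcal/mol, is higher than that for the trifluoromethyl member, 58.5 kcal/mol. Turning to the size of the gap, the blind forecast of 1.5 kcal/mol for the gap by which the 2-fluorophenyl member would lie below the other, both barriers taken in electronic energy above the reactant at its lowest located minimum at ωB97M-V/def2-TZVP//B3LYP-D3(BJ)/def2-SVP in the gas phase, came out 2.8 kcal/mol too large. Side by side in the calculation, the barrier in electronic energy above the reactant at its lowest located minimum at ωB97M-V/def2-TZVP//B3LYP-D3(BJ)/def2-SVP in the gas phase of the trifluoromethyl member lies 1.3 kcal/mol below that of the 2-fluorophenyl member.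

What do the two transition states show at the bonds that break? The varied group stands on C9, and C9 is bonded to C5. The bond to ask about is C5-C2. C5-C2 at the transition state of the trifluoromethyl member, 2.08 Å, is longer than that bond at the transition state of the 2-fluorophenyl member, 2.04 Å.

Within each member, the two breaking bonds can be set beside each other. C5-C2 at the transition state of the 2-fluorophenyl member, 2.04 Å, is shorter than C6-C2, 2.27 Å, and C6-C2 at the transition state of the trifluoromethyl member, 2.25 Å, is longer than C5-C2, 2.08 Å.

How far have these bonds come? Bond orders are Wiberg bond orders in the IAO basis, at B3LYP-D3(BJ)/def2-SVP. The two members are about the same in the C6-C2 distance, the mean share of their change in bond order that the two breaking bonds have made and the synchronicity, all at the transition state, and the transition state is late in both members.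

Where does the step end, once carbon monoxide has left? The reaction energy in electronic energy between the separate, relaxed molecules of the two sides at ωB97M-V/def2-TZVP//B3LYP-D3(BJ)/def2-SVP in the gas phase for the trifluoromethyl member, 25.4 kcal/mol, is lower than that for the 2-fluorophenyl member, 27.3 kcal/mol.

How does the pair of barriers look with the method used for the geometries? The barrier in electronic energy above the reactant at its lowest located minimum at B3LYP-D3(BJ)/def2-SVP in the gas phase for the 2-fluorophenyl member, 57.3 kcal/mol, is higher than that for the trifluoromethyl member, 56.2 kcal/mol.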